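`COC(=O)[C:9]#[N+:3][N-:2]C.CC(C)(C)[C:8]#[CH:4]`

Two bonds have to form, C9-C8 and N2-C4, in this reaction: `COC(=O)[C:9]#[N+:3][N-:2]C.CC(C)(C)[C:8]#[CH:4]>>COC(=O)[c:9]1[n:3][n:2](C)[cH:4][c:8]1C(C)(C)C`. I count no bond that breaks outright: every pair of atoms joined on the left stays joined on the right.

Now I read the partners. In the nitrile imine, C9 carries the ester group and is triple-bonded to N3. N3 bears a formal positive charge. N2 bears a formal negative charge and a methyl group, and it is singly bonded to N3. That gives me a chain of three atoms: C9, N3, N2. In the alkyne, C8 carries the tert-butyl group, C4 carries a hydrogen, and the two are triple-bonded. So C9 pairs with C8, and N2 pairs with C4.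

I draw the new ring and count five atoms: C9, N3, N2, C4, C8. The ring holds the three old links, C9-N3, N3-N2 and C8-C4, next to the two new bonds. The methyl group stays on N2, the ester group on C9 and the tert-butyl group on C8. C4 keeps its hydrogen. The drawn charges are gone on the right: the ring shows none.

The step drawn here, read from left to right, is a 1,3-dipolar cycloaddition of a nitrile imine to an alkyne.

That settles the atoms. I write down what is open: where the transition state lies, how high the barrier is, and how far the bonds have come. Now I need numbers. Here the level is B3LYP-D3(BJ)/def2-SVP in the gas phase, energies are told in electronic energy and a barrier is measured from the complex of the two partners, save where something else is named. Bond orders are Wiberg bond orders in the IAO basis.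

I keep my eye on C9-C8 and N2-C4 from here on. Where does the transition state lie? The transition state is reached at 23% of the stretch of the path in which the bonds change. How far have the bond changes come at that spot? Judged by how far the bond changes have come at the transition state, 16% on average (under 40% early, over 60% late), the transition state is early; the per cent of the stretch says where it lies on the way, which is another measure. What do C9-C8 and N2-C4 measure there? 23% of the way along the stretch of the path in which the bonds change, the electronic energy at B3LYP-D3(BJ)/def2-SVP in the gas phase lies 12.8 kcal/mol above the complex of the two partners; C9-C8 measures 2.46 Å (bond order 0.21), N2-C4 measures 2.32 Å (0.21). How high is the barrier? In the calculation it comes to a 12.8 kcal/mol barrier at B3LYP-D3(BJ)/def2-SVP in the gas phase, in electronic energy, above the complex of the two partners, with a 14.4 kcal/mol barrier at ωB97M-V/def2-TZVP//B3LYP-D3(BJ)/def2-SVP in the gas phase, in electronic energy, above the complex of the two partners right beside it. The path has a single stage.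

I look at N2-C4 and C9-C8 once more. 75% of the way along the stretch of the path in which the bonds change, the electronic energy at B3LYP-D3(BJ)/def2-SVP in the gas phase lies 43.0 kcal/mol below the complex of the two partners; C9-C8 measures 1.81 Å (bond order 0.95), N2-C4 measures 1.63 Å (0.97). The point at 75% of that stretch is not the path's end: its energy stands 62.6 kcal/mol above the minimum at the product end of the path. The calculation gives a -105.6 kcal/mol reaction energy at B3LYP-D3(BJ)/def2-SVP in the gas phase, in electronic energy, between the minima at the two ends of the path.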